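Look at the groups on the reacting atoms in `CC(=O)[C:1]#[N+:5][S-:6].C1COC([C:9]#[N:8])O1>>CC(=O)[c:1]1[n:5][s:6][c:9](C2OCCO2)[n:8]1`: an acetyl group stands on C1, and a dioxolane ring stands on C9. The step drawn here, read from left to right, is a 1,3-dipolar cycloaddition of a nitrile sulfide to a nitrile.

What does each molecule look like? You have two on the left. Which one is the nitrile sulfide? It is the one with the acetyl group: C1 is triple-bonded to N5, N5 bears a positive formal charge, and S6, bonded to N5, bears a negative one. The other molecule is the nitrile, with C9 triple-bonded to N8. Its dioxolane ring has five atoms, two of them oxygen, and the ring carbon between those oxygens bears one hydrogen and the cyano group. And on the right? You have one neutral molecule, a thiadiazole with a five-membered ring of C1, N5, S6, C9 and N8. Which bonds are new? C1-N8 forms, and S6-C9 forms, so N8 now stands between C1 and C9, and S6 between N5 and C9. What is gone? No atom leaves, and no bond between labelled atoms is lost. C1-N5 and N8-C9 are drawn triple on the left, and on the right you find both as bonds of the ring.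

Both levels are run on one set of geometries, from B3LYP-D3(BJ)/def2-SVP; each reaction energy is taken between the separate, relaxed molecules of the two sides; electronic energies in the gas phase are used throughout. At B3LYP-D3(BJ)/def2-SVP this step's reaction energy is -56.2 kcal/mol; at B3LYP-D3(BJ)/def2-TZVP it is -52.5 kcal/mol; that is a shift of +3.7 kcal/mol. For this class (61 counted steps), the same change of level shifts the reaction energy by +3.3 kcal/mol in the median, by +2.6 kcal/mol to +4.0 kcal/mol in eight of ten; this step, one of those counted, lies inside that span. Given a further step of the class, the reaction energy at B3LYP-D3(BJ)/def2-TZVP is estimated as the one at B3LYP-D3(BJ)/def2-SVP plus 3.3 kcal/mol, usually to within 0.7 kcal/mol (how far the span above reaches from its median); the margin is on the shift between the two levels alone, not on how accurate either level is. For this step the rule yields -56.2 kcal/mol plus 3.3 kcal/mol, that is -52.9 kcal/mol, against -52.5 kcal/mol at B3LYP-D3(BJ)/def2-TZVP; 0.4 kcal/mol apart, inside the margin.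

How often such an estimate holds was counted on some computed cases of the class; for further cases it may hold less often.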